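Start with the groups on the reacting atoms in `c1cc([C:6]#[N+:8][N-:3][CH:5]=[CH2:9])co1>>c1cc([C:6]2=[N:8][N:3]=[CH:5][CH2:9]2)co1`: a furan ring sits on C6, C5 bears one hydrogen and C9 bears two.

As drawn, from left to right, this step is a 1,5-electrocyclisation of an N-vinyl nitrile imine.

The furan ring is attached to C6 through a ring carbon separated from the ring oxygen by one further ring carbon. From C6 the reactant runs as an open chain: C6, N8, N3, C5, C9. C6 is triple-bonded to N8, which carries the formal plus charge. N8 is single-bonded to N3, which carries the formal minus charge. N3 holds the vinyl group through C5, and C5 is double-bonded to the terminal carbon C9. The two ends of the chain are C6 and C9, and in the reactant they share no bond: C6 has just the furan carbon and N8 as neighbours, while C9 has C5 and its two hydrogens.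

The one new bond is C6-C9, which forms between those two ends. C5-C9 drops to a single bond. N3-C5 rises to a double bond. C6-N8 goes from triple to double as drawn. N3-N8 is drawn as a single bond on both sides. No bond of the furan ring changes between the two drawings.

What is new in the product is a five-membered ring, closed by C6-C9, with the two nitrogens side by side in it. The formal charges are gone, and C9 is now a ring carbon with two hydrogens between C5 and C6. The furan ring stays on C6 as a substituent of the new ring.

B3LYP-D3(BJ)/def2-SVP for energies, geometries and harmonic frequencies alike, an ideal gas at 298.15 K and 1 atm; in this class one molecule passes through the saddle point, and barriers count from the reactant at its lowest located minimum.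

Added here are the changes in zero-point energy and thermal enthalpy and the entropy term, which is minus the temperature times the change in entropy.

This reaction's barrier: 16.6 kcal/mol in electronic energy, 17.4 kcal/mol in free energy; the correction is +0.8 kcal/mol.

One molecule keeps its translation and nearly all its rotation: the entropy term alone comes to +2.2 kcal/mol.

Four in five of 99 counted reactions of the class show a correction from -0.1 kcal/mol to +1.2 kcal/mol, median +0.7 kcal/mol; here it lies inside that range.

Adding 0.7 kcal/mol to the electronic barrier of each of these reactions gave the one in free energy to within 0.8 kcal/mol in at least four cases in five: the margin to keep.

This reaction's own sum, 17.3 kcal/mol, misses the computed 17.4 kcal/mol by 0.1 kcal/mol: inside the margin.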